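`C/[CH:1]=[CH:3]/[CH:8]=[CH2:7].O=C1OC(=O)[CH:6]=[CH:5]1`

What happens in this ring closure when the methyl group on C1 of the diene is replaced by a fluoro group?

Start with the drawings. The methyl member joins `[CH2:7]=[CH:8]/[CH:3]=[CH:1]/C` to `O=C1[CH:5]=[CH:6]C(=O)O1`, and the fluoro member joins `[CH2:7]=[CH:8]/[CH:3]=[CH:1]/F` to that same partner. In both, C7-C5 and C1-C6 form, so a new six-membered ring closes. In the same step, C8-C3 rises to a double bond, while C7-C8, C3-C1 and C5-C6 each drop to a single bond. The group that varies sits directly on C1, an atom that gains a bond. C7, at the other end of the diene, carries only hydrogens. C5 and C6 each carry a carbonyl group of the partner's ring.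

What does the swap do to the barrier? What happens at C1 itself, and at the other end of the diene? Where does the step end?

Take the energy first. Here, barriers are counted from the separated molecules; unless something else is named they are given in electronic energy, in the gas phase, at ωB97M-V/def2-TZVP//B3LYP-D3(BJ)/def2-SVP. Going from the methyl member to the fluoro member raises the barrier in electronic energy above the separated molecules at ωB97M-V/def2-TZVP//B3LYP-D3(BJ)/def2-SVP in the gas phase by 2.5 kcal/mol, from 11.1 kcal/mol to 13.6 kcal/mol.

Now look at the transition states, and at how the calculation describes them: by bond order is meant the Wiberg bond order in the IAO basis, by charge the IAO charge, at B3LYP-D3(BJ)/def2-SVP. The transition state is early in both members.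

The group stands on C1. The bond to ask about next is C1-C6, and then its partner C7-C5. C7-C5 at the transition state of the methyl member, 2.18 Å, is shorter than C1-C6, 2.33 Å, and C1-C6 at the transition state of the fluoro member, 2.31 Å, is longer than C7-C5, 2.19 Å. Across the reacting atoms, the two members are about the same in the C7-C5 distance, the C1-C6 distance, the charge on C7, the charge on C5 and the charge on C6, all at the transition state.

That leaves C1, the atom bearing the group. What charge does it carry? The charge on C1 at the transition state of the fluoro member, 0.20 e, is more positive than that at the transition state of the methyl member, -0.06 e.

And where does the step end? In the calculation, the reaction energy in electronic energy between the separate, relaxed molecules of the two sides at ωB97M-V/def2-TZVP//B3LYP-D3(BJ)/def2-SVP in the gas phase for the methyl member, -45.3 kcal/mol, and that for the fluoro member, -46.0 kcal/mol, are about the same.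

Finally, look at the barriers once more: the barrier in electronic energy above the separated molecules at B3LYP-D3(BJ)/def2-SVP in the gas phase for the methyl member, 4.1 kcal/mol, is lower than that for the fluoro member, 6.7 kcal/mol.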